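Take this step and read the groups on and next to its reacting atoms straight from the drawing: `CC(C)(C[CH:1](C)N)[CH:3]=[O:4]>>CC1(C)C[C:1](C)(N)[CH:3]1[OH:4]`. Steps of two public data sets, computed anew, with the same pattern of forming, breaking and order-changing bonds between the same elements make up its class. What do you have on the left? An open chain, `C[CH:1](N)CC(C)(C)[CH:3]=[O:4]`, with an aldehyde group at one end and an amino group further along. What sits on C3? It is the aldehyde carbon: it bears one hydrogen, has a double bond to O4, and is joined to a quaternary carbon that carries two methyl groups. And on C1? You find a methyl group, the amino group, H1 and a methylene group. That methylene group links C1 to the quaternary carbon, so C1 and C3 stand three bonds apart along the chain. Now, which bonds change? Two bonds form and one breaks, and one more changes its order. C1-H1 breaks. Where does H1 go? It goes to oxygen: O4-H1 is a new bond. C1-C3 forms, and it joins the two carbons that you have just located. C3-O4 drops to a single bond. At the saddle point the reacting atoms C1, C3, O4 and H1 form a ring of four atoms. What stays untouched? The amino group, the methyl group on C1, the methylene group and the quaternary carbon with its two methyl groups all keep their bonds. The product, `CC1(C)C[C:1](C)(N)[CH:3]1[OH:4]`, is a cyclobutanol, with a new ring of four carbons. In it, C3 bears a hydroxyl group, and C1 bears its methyl and amino groups and no hydrogen. The geometries come from B3LYP-D3(BJ)/def2-SVP; the barriers, electronic energies in the gas phase, count from the minimum at the reactant end of the path. Between B3LYP/def2-SVP and B3LYP-D3(BJ)/def2-SVP this step's barrier moves by -0.8 kcal/mol: from 81.4 kcal/mol to 80.6 kcal/mol. For that change the class's median is -0.5 kcal/mol over 95 steps computed alike; eight of ten lie between -1.4 kcal/mol and 0.0 kcal/mol; this step lies inside that span. Between B3LYP/def2-SVP and B3LYP-D3(BJ)/def2-SVP the class's median move is small, -0.5 kcal/mol: on a next step of this class computed alike it is the allowance that counts: 0.9 kcal/mol around the barrier at B3LYP/def2-SVP with the median added, as in eight of ten or more of these steps. For this step the sum is 80.9 kcal/mol and the barrier at B3LYP-D3(BJ)/def2-SVP 80.6 kcal/mol: 0.3 kcal/mol apart, within the allowance; without the median added the miss is 0.8 kcal/mol; this step is itself among the 95 steps counted.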